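Start with the two molecules as drawn, `C/[N+:9]([CH2-:6])=[CH:2]/c1ccccc1` and `Br[C:1]#[CH:5]`. In the one, N9 carries a methyl group and a positive formal charge. N9 is double-bonded to C2 and single-bonded to C6. C2 bears a phenyl group and one hydrogen, while C6 is a methylene end with a negative formal charge. In the other, a triple bond joins C1 and C5; C1 bears bromine and C5 bears hydrogen. Each molecule thus offers two carbon ends, one with a substituent and one without.

Which bonds can form? Two pairings exist, and each makes two new carbon-carbon bonds. On the path named substituted carbon at unsubstituted carbon, C2 meets C5 and C6 meets C1: `C/[N+:9]([CH2-:6])=[CH:2]/c1ccccc1.Br[C:1]#[CH:5]>>C[N:9]1[CH2:6][C:1](Br)=[CH:5][C@@H:2]1c1ccccc1`. On the path named substituted carbon at substituted carbon, C2 meets C1 and C6 meets C5: `C/[N+:9]([CH2-:6])=[CH:2]/c1ccccc1.Br[C:1]#[CH:5]>>C[N:9]1[CH2:6][CH:5]=[C:1](Br)[C@@H:2]1c1ccccc1`. Both products hold a five-membered ring made of N9, C6, C1, C5 and C2, with a double bond between C1 and C5. On both paths C2-N9 drops to a single bond. In the product of the substituted carbon at unsubstituted carbon path, C1 with its bromine is bonded to C6. In the product of the other path it is bonded to C2, the carbon that bears the phenyl group.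

Which pairing should be favoured, judging from the structures alone? One would expect the contest to turn on orbital matching and on how the substituents meet at the forming bonds. The forecaster reasoned that the phenyl group would draw density away from C2 and leave the larger orbital coefficient on C6. It reasoned that bromine would make C1 the more electrophilic end of the triple bond. The forecaster argued that the best orbital match should therefore pair C6 with C1 and C2 with C5. It also thought that a meeting of C2 and C1 would put the phenyl ring and the large halogen side by side in the transition state. The forecaster judged that both arguments would point to the same pairing. The forecaster expected that the substituted carbon at unsubstituted carbon path would have the lower barrier. The level is ωB97M-V/def2-TZVP//B3LYP-D3(BJ)/def2-SVP in the gas phase, the energies are given in electronic energy and a barrier is counted from the separated molecules, unless something else is named. The blind forecast that the substituted carbon at unsubstituted carbon path would have the lower barrier does not hold: the barrier in electronic energy above the separated molecules at ωB97M-V/def2-TZVP//B3LYP-D3(BJ)/def2-SVP in the gas phase on the substituted carbon at substituted carbon path, 0.5 kcal/mol, and that on the substituted carbon at unsubstituted carbon path, 0.3 kcal/mol, are about the same.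

By bond order is meant the Wiberg bond order in the IAO basis, at B3LYP-D3(BJ)/def2-SVP. What do the forming bonds show at the two saddle points? At each transition state the reacting atoms form a ring of five atoms.

Take the path that joins C2 to C5 and C6 to C1. There C2-C5 stands at 14% of its change in bond order at the transition state of the substituted carbon at unsubstituted carbon path, and C6-C1 stands at 19% of its change in bond order. At the transition state of the substituted carbon at unsubstituted carbon path, C6-C1 and C2-C5 are about equally far along.

Now take the path that joins C2 to C1 and C6 to C5. There C2-C1 stands at 15% of its change in bond order at the transition state of the substituted carbon at substituted carbon path, and C6-C5 stands at 18% of its change in bond order. C6-C5 and C2-C1 are about equally far along at the transition state of the substituted carbon at substituted carbon path.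

Where do the two saddle points stand along their paths? The transition state is early in both paths. Set side by side, the two paths are about the same in the mean share of their change in bond order that the two forming bonds have made and the synchronicity, all at the transition state.

How far apart do the two barriers stand? The barrier in electronic energy above the separated molecules at ωB97M-V/def2-TZVP//B3LYP-D3(BJ)/def2-SVP in the gas phase of the substituted carbon at unsubstituted carbon path and that of the substituted carbon at substituted carbon path lie 0.2 kcal/mol apart, which counts as about the same. Can one of the two paths be named on that evidence? The substituted carbon at unsubstituted carbon path and the substituted carbon at substituted carbon path lie too close to name a winner.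

What of the two products, each with its ring of five atoms? The reaction energy in electronic energy between the separate, relaxed molecules of the two sides at ωB97M-V/def2-TZVP//B3LYP-D3(BJ)/def2-SVP in the gas phase on the substituted carbon at substituted carbon path, -93.0 kcal/mol, and that on the substituted carbon at unsubstituted carbon path, -92.9 kcal/mol, are about the same.

One more comparison concerns the level used for the geometries, and there the barrier in electronic energy above the separated molecules at B3LYP-D3(BJ)/def2-SVP in the gas phase on the substituted carbon at substituted carbon path, -1.9 kcal/mol, and that on the substituted carbon at unsubstituted carbon path, -1.7 kcal/mol, are about the same.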